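The bonds to be made and broken stand in `O[CH2:1][C@H:2]1C[C@H:4]1[OH:3]>>[H][H].O/[CH:1]=[CH:2]/C[CH:4]=[O:3]`: H1-H3 has to be made, while C1-H1, C2-C4 and O3-H3 have to be broken. A class here gathers steps in which the same bonds change; in this step a hydrogen-hydrogen bond forms, a carbon-carbon bond breaks, a carbon-hydrogen bond breaks, a hydrogen-oxygen bond breaks, a carbon-carbon single bond becomes a double bond and a carbon-oxygen single bond becomes a double bond; its fellow members are steps that start from one molecule, from two public data sets, recomputed here. For the class it counts which bonds change and which of them share an atom, nothing else in the molecule; no member has more than 8 non-hydrogen atoms.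

The starting material, `O[CH2:1][C@H:2]1C[C@H:4]1[OH:3]`, is a cyclopropane with two substituents. Its ring is three carbons: C2, C4 and an unlabelled methylene carbon. C2 carries a hydroxymethyl group, and C1 is the carbon of that group, with its hydroxyl oxygen, H1 and one further hydrogen on it. C4 carries a hydroxyl group, O3 with H3 on it. C2 and C4 are both stereocentres, each with one hydrogen of its own. The two hydrogens that have to meet start out on different atoms, one on carbon and one on oxygen, and they end up as `[H][H]`. At the saddle point the reacting atoms form a ring of six atoms: H1, C1, C2, C4, O3 and H3. The other product, `[O:3]=[CH:4]C/[CH:2]=[CH:1]/O`, is an open chain of four carbons with the methylene carbon between C2 and C4. C1-C2 rises to a double bond, an enol with the old hydroxyl oxygen on C1. C4-O3 rises to a double bond, an aldehyde at C4.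

Gas phase, electronic energies, barriers from the minimum at the reactant end of the path; the geometries come from B3LYP-D3(BJ)/def2-SVP. Between B3LYP-D3(BJ)/def2-SVP and ωB97M-V/def2-TZVP this step's barrier moves by +9.1 kcal/mol: from 51.5 kcal/mol to 60.6 kcal/mol. Eight of ten of the 42 steps of its class computed alike show a move between +7.9 kcal/mol and +10.5 kcal/mol, with a median of +9.6 kcal/mol: this step lies inside that span. The barrier at B3LYP-D3(BJ)/def2-SVP with the class's median added came within 1.7 kcal/mol of the barrier at ωB97M-V/def2-TZVP in eight of ten or more of these steps: allow for as much on a next step of the class. If nothing is added, this step's barrier at B3LYP-D3(BJ)/def2-SVP is 9.1 kcal/mol off the one at ωB97M-V/def2-TZVP; adding the median gives 61.1 kcal/mol and leaves 0.5 kcal/mol: within the allowance. The 42 steps counted include this step.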